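`C/[N+:7]([CH2-:2])=[CH:4]/[C:5](C)=O.C/[CH:1]=[CH:8]/OC(F)(F)F`

The methylene end C2 carries a formal negative charge and is bonded to N7, which bears a formal positive charge and a methyl group. N7 is doubly bonded to C4, and C4 carries an acetyl group through C5. In the other molecule, C1 and C8 are joined by a double bond; C1 bears a methyl group, and C8 bears a trifluoromethoxy group through its oxygen. The reaction as drawn is `C/[N+:7]([CH2-:2])=[CH:4]/[C:5](C)=O.C/[CH:1]=[CH:8]/OC(F)(F)F>>C[N:7]1[CH2:2][C@@H:8](OC(F)(F)F)[C@H:1](C)[C@H:4]1[C:5](C)=O`. The step drawn here, read from left to right, is a 1,3-dipolar cycloaddition of an azomethine ylide to an alkene. Two bonds form, C4-C1 and C2-C8, and they close a five-membered ring of N7, C2, C8, C1 and C4. C1-C8 and N7-C4 drop to single bonds. The product carries the acetyl group on C4, next to C1 with its methyl group, and the trifluoromethoxy group on C8, next to C2.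

The saddle point and the minima on both sides were optimised at B3LYP-D3(BJ)/def2-SVP in the gas phase. With the methyl group on the alkene as reference, the saddle point is endo, and in it the acetyl carbonyl group is s-cis to the reacting N7-C4 double bond. Two other levels, M06-2X/6-311+G(d,p) and PBE0-D3(BJ)/def2-TZVP, are single points on those structures. How high is the barrier of this step, and how far does its number differ from level to level? Unless the sentence names something else, read every energy as electronic energy at B3LYP-D3(BJ)/def2-SVP in the gas phase and every barrier as measured from the separated molecules. The shifts come ahead of the barriers themselves. Going from B3LYP-D3(BJ)/def2-SVP to M06-2X/6-311+G(d,p)//B3LYP-D3(BJ)/def2-SVP, in electronic energy in the gas phase, raises the barrier, counted from the separated molecules, by 1.8 kcal/mol. For the other single-point level, going from B3LYP-D3(BJ)/def2-SVP to PBE0-D3(BJ)/def2-TZVP//B3LYP-D3(BJ)/def2-SVP, in electronic energy in the gas phase, raises the barrier, counted from the separated molecules, by 2.5 kcal/mol. As for the height of the barrier, one set of structures, the saddle point and the minima on both sides as optimised at B3LYP-D3(BJ)/def2-SVP, gives a barrier in electronic energy above the separated molecules in the gas phase of 4.5 kcal/mol at B3LYP-D3(BJ)/def2-SVP, 6.3 kcal/mol at M06-2X/6-311+G(d,p) and 7.0 kcal/mol at PBE0-D3(BJ)/def2-TZVP.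

What, then, separates the two starting molecules from the product with its five-membered ring? The optimised minima of both sides come to a -52.5 kcal/mol reaction energy between the separate, relaxed molecules of the two sides, in electronic energy at B3LYP-D3(BJ)/def2-SVP in the gas phase. Single points on those minima yield a -57.8 kcal/mol reaction energy between the separate, relaxed molecules of the two sides, in electronic energy at M06-2X/6-311+G(d,p)//B3LYP-D3(BJ)/def2-SVP in the gas phase, alongside a -55.9 kcal/mol reaction energy between the separate, relaxed molecules of the two sides, in electronic energy at PBE0-D3(BJ)/def2-TZVP//B3LYP-D3(BJ)/def2-SVP in the gas phase.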